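In `C[C@@H:1]([OH:6])[CH2:2][CH2:8]C=O>>C[CH:1]=[O:6].O=C[CH:8]=[CH2:2].[H][H]`, a hydroxyl group sits on C1 and a formyl group sits on C8. What changes in this step is this: a hydrogen-hydrogen bond forms, a carbon-carbon bond breaks, a carbon-hydrogen bond breaks, a hydrogen-oxygen bond breaks, a carbon-carbon single bond becomes a double bond and a carbon-oxygen single bond becomes a double bond; the class of this step holds steps that start from one molecule, taken from two public data sets and computed anew, that share one pattern of such changes with it. For the class it counts which bonds change and which of them share an atom, nothing else in the molecule; no member has more than 8 non-hydrogen atoms. The starting molecule, `C[C@@H:1]([OH:6])[CH2:2][CH2:8]C=O`, is an open chain of five carbons with an aldehyde at one end and a secondary alcohol one carbon in from the other. C1 is the alcohol carbon: it bears the hydroxyl oxygen O6, a methyl group, one hydrogen and the methylene carbon C2, and as drawn it is a stereocentre. H6 is the hydroxyl hydrogen on O6. C2 is bonded to C8, a second methylene carbon, which carries H8 and the aldehyde carbon. The chain is cut at C1-C2, which breaks. O6-H6 and C8-H8 break in the same step, and the new H6-H8 bond gives molecular hydrogen, `[H][H]`. C1-O6 rises to a double bond: this fragment is acetaldehyde, `C[CH:1]=[O:6]`, with C1 now bearing the methyl group and one hydrogen. C2-C8 rises to a double bond next to the aldehyde group: this fragment is acrolein, `[CH2:2]=[CH:8]C=O`, with C2 now a terminal methylene and C8 bearing one hydrogen and the aldehyde carbon. At the saddle point the reacting atoms form a ring of six atoms: O6, C1, C2, C8, H8 and H6. The two barriers are taken from the minimum at the reactant end of the path; one level serves throughout, B3LYP-D3(BJ)/def2-SVP, for geometries and harmonic frequencies too; free energies are for an ideal gas at 1 atm, 298.15 K; in this class one molecule passes through the saddle point. Zero-point energy, thermal enthalpy and entropy all change on the way up; the first two changes, and minus the temperature times the third, make the electronic barrier a free energy of activation. In free energy the barrier of this step reads 74.2 kcal/mol, in electronic energy 81.3 kcal/mol: they differ by the correction, -7.1 kcal/mol. A lone molecule gives up neither its translation nor much of its rotation on the way up, so the entropy term stays small: -0.3 kcal/mol. 41 steps of the class are counted: their median correction is -7.5 kcal/mol, and four of five run from -8.7 kcal/mol to -5.5 kcal/mol; this step's correction lies inside that range. With 7.5 kcal/mol taken off, the electronic barrier met the barrier in free energy within 2.0 kcal/mol in at least four of five counted steps; the same serves for a further step of the class. Here: 73.8 kcal/mol with the median correction, 74.2 kcal/mol by the calculation: 0.4 kcal/mol apart, inside the margin.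

How often such an estimate holds was counted on some computed cases of the class; for further cases it may hold less often.

With the geometries unchanged, a better level, ωB97M-V/def2-TZVP, gives this step an electronic barrier of 91.5 kcal/mol.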